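Take the drawing and start with the groups on its reacting atoms: `C[C@@:3](c1ccc(F)cc1)([CH3:6])[O:4][CH:7]=[O:5]>>C[C:3](c1ccc(F)cc1)=[CH2:6].[O:4]=[CH:7][OH:5]`.

The step drawn here, read from left to right, is an ester pyrolysis (syn elimination of an acid from a carboxylic or carbonic ester).

What do you find at C3? A tertiary carbon, carrying a fluorophenyl ring with its fluorine para to C3, an unlabelled methyl group, the methyl carbon C6 and the oxygen O4. That oxygen belongs to a formate group: O4 is singly bonded to C7, C7 carries one hydrogen, and O5 is the carbonyl oxygen on C7. Which hydrogen takes part? H6, one of the three on C6. The reactant, `C[C:3]([CH3:6])([O:4][CH:7]=[O:5])c1ccc(F)cc1`, is one molecule. What stands on the product side? Two molecules: the alkene `[CH2:6]=[C:3](C)c1ccc(F)cc1` and formic acid, `[O:4]=[CH:7][OH:5]`. Which bonds are gone? C3-O4 breaks, and so does C6-H6. Which bond is new? O5-H6 forms. Now look at the carbon framework: C6-C3 rises to a double bond, with C6 as the alkene's methylene end. And in the formate group? O4-C7 rises to a double bond and C7-O5 drops to a single bond. O4 is the carbonyl oxygen of the acid, and O5 is its hydroxyl oxygen, bearing the former H6.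

Throughout this class one molecule becomes two; the geometries, the harmonic frequencies and the energies all come from one level, B3LYP-D3(BJ)/def2-SVP in the gas phase; both reaction energies are differences between the separate, relaxed molecules of the two sides, product side less reactant side. The electronic reaction energy of this step, 17.8 kcal/mol, becomes 15.5 kcal/mol with zero-point energy: the correction amounts to -2.3 kcal/mol. Every vibration keeps some energy even at absolute zero, its zero-point energy; two molecules made from one have fewer vibrations together than the one had. Leaving the class aside and counting all 8,144 computed steps in which one molecule becomes two, none larger than 24 non-hydrogen atoms, the correction has a median of -3.8 kcal/mol, and four in five lie between -5.0 kcal/mol and -2.4 kcal/mol; without a class to go by, the estimate is the electronic reaction energy less 3.8 kcal/mol, give or take 1.4 kcal/mol. Within the class, over 226 counted steps, the correction has its median at -3.0 kcal/mol; -3.5 kcal/mol to -2.4 kcal/mol holds four of five; the step told here stands over that range. The finer rule puts the reaction energy with zero-point energy of a further step of the class at its electronic reaction energy less 3.0 kcal/mol, margin 0.6 kcal/mol (how far that range reaches from its median); both margins are on the correction between the two kinds of energy, neither on the level's own error. Here the rule by the count of molecules yields 14.0 kcal/mol and the calculation 15.5 kcal/mol: a gap of 1.5 kcal/mol, outside that rule's margin of 1.4 kcal/mol. The class's rule, worked likewise: 17.8 kcal/mol less 3.0 kcal/mol gives 14.8 kcal/mol, 0.7 kcal/mol from the computed 15.5 kcal/mol, outside the class's margin of 0.6 kcal/mol; here the class's rule comes nearer.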